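`C[C:8]#[N+:4][O-:9].O=C/[CH:6]=[CH:1]/C(F)(F)F`

What happens to the barrier and the transition state when the trifluoromethyl group on C1 of `O=C/[CH:6]=[CH:1]/C(F)(F)F` is exchanged for the 2-furyl group of `O=C/C=C/c1ccco1` in the addition of `C[C:8]#[N+:4][O-:9]`?

In both enals the alkene joins C6, which carries the formyl group, to C1, which carries the varied group. In the dipole, C8 bears the methyl group and is bonded to N4, and N4 is bonded to O9. C8-C6 forms and O9-C1 forms, and with N4 these atoms close a ring of five atoms. The group that is changed sits directly on C1, an atom that gains a bond, and nothing else differs between the two reactions.

From these structures the forecaster reasoned that the filled orbital of the dipole would feed the empty orbital of the enal, and that whatever deepened this empty orbital should ease the approach. It thought that the trifluoromethyl group would pull density out of the alkene and would make C1 a better site for O9. The forecaster argued that this group would bring no conjugation to give up on the way to the transition state. The 2-furyl group was thought to donate into the alkene and to raise that empty orbital. The forecaster expected this conjugated reactant to pay a penalty for bending C1 out of conjugation. The forecaster concluded that the trifluoromethyl member would have the lower barrier, and it guessed a figure for the gap.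

Unless something else is named, an energy here is an electronic energy at ωB97M-V/def2-TZVP on geometries from B3LYP-D3(BJ)/def2-SVP in the gas phase, and a barrier is counted from the separated molecules. The ranking of the two barriers: the blind forecast that the trifluoromethyl member would have the lower barrier holds: the barrier in electronic energy above the separated molecules at ωB97M-V/def2-TZVP//B3LYP-D3(BJ)/def2-SVP in the gas phase for the trifluoromethyl member, 7.7 kcal/mol, is lower than that for the 2-furyl member, 10.5 kcal/mol. The blind forecast of 3.0 kcal/mol for the gap by which the trifluoromethyl member would lie below the other, both barriers taken in electronic energy above the separated molecules at ωB97M-V/def2-TZVP//B3LYP-D3(BJ)/def2-SVP in the gas phase, came out 0.2 kcal/mol too large, which counts as a hit. Read from one member to the other, the barrier in electronic energy above the separated molecules at ωB97M-V/def2-TZVP//B3LYP-D3(BJ)/def2-SVP in the gas phase of the 2-furyl member lies 2.8 kcal/mol above that of the trifluoromethyl member.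

The two transition states can now be taken bond by bond. Bond orders are Wiberg bond orders in the IAO basis and charges are IAO charges, at B3LYP-D3(BJ)/def2-SVP. The changed group stands on C1. The bond to ask about next is O9-C1, and here O9-C1 at the transition state of the 2-furyl member, 2.30 Å, is longer than that bond at the transition state of the trifluoromethyl member, 2.14 Å. The other new bond, C8-C6, joins the carbon of the dipole to the carbon with the formyl group. There C8-C6 at the transition state of the 2-furyl member, 2.12 Å, is shorter than that bond at the transition state of the trifluoromethyl member, 2.21 Å. How evenly do the bonds change? O9-C1 and C8-C6 are about equally far along at the transition state of the trifluoromethyl member, and the transition state is early in both members.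

The charges at the two ends of the new bond at C1 are the next thing to look at. The charge on C1 at the transition state of the 2-furyl member, -0.09 e, is more positive than that at the transition state of the trifluoromethyl member, -0.12 e, and the charge on O9 at the transition state of the 2-furyl member, -0.33 e, is more negative than that at the transition state of the trifluoromethyl member, -0.30 e. At the two remaining carbons of the forming ring, the two members are about the same in the charge on C8 and the charge on C6, all at the transition state.

The step ends at `CC1=NO[C@H](C(F)(F)F)[C@H]1C=O` and `CC1=NO[C@H](c2ccco2)[C@H]1C=O`, where the reaction energy in electronic energy between the separate, relaxed molecules of the two sides at ωB97M-V/def2-TZVP//B3LYP-D3(BJ)/def2-SVP in the gas phase for the trifluoromethyl member, -46.9 kcal/mol, is lower than that for the 2-furyl member, -39.6 kcal/mol. As a second reading of the barriers, the barrier in electronic energy above the separated molecules at B3LYP-D3(BJ)/def2-SVP in the gas phase for the trifluoromethyl member, 3.6 kcal/mol, is lower than that for the 2-furyl member, 6.3 kcal/mol.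

How does the barrier go with the O9-C1 distance at the transition state in this pair?

In this pair the lower barrier in electronic energy above the separated molecules at ωB97M-V/def2-TZVP//B3LYP-D3(BJ)/def2-SVP in the gas phase goes with the shorter O9-C1 distance at the transition state.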